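Start with the drawn structures. The dipole `[O-:8][N+:6]#[C:5]c1cccc(F)c1` carries a fluorophenyl ring on C5, which is tied through N6 to the terminal oxygen O8. The alkene `[CH2:3]=[C:9](C)C` has two methyl groups on C9 and a bare methylene end at C3. In the product `C[C:9]1(C)[CH2:3][O:8][N:6]=[C:5]1c1cccc(F)c1` the bonds C5-C9 and O8-C3 are new bonds, so C9 becomes a quaternary carbon next to the aryl-bearing C5, and the methylene sits on oxygen. C9-C3 drops to a single bond, and C5-N6 drops from a triple to a double bond.

The forecaster reasoned that both new bonds would form in one step. It thought that the two methyl groups on C9 would add something to the climb usual for a nitrile oxide and a simple alkene. It reasoned that the aryl group would damp the dipole slightly. The reaction energy was expected to be strongly negative, since the forecaster argued that a pi bond and a weak dipolar unit would be traded for two strong sigma bonds.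

Before any energy, the convention: barriers are counted from the separated molecules; unless something else is named they are given in electronic energy, in the gas phase, at ωB97M-V/def2-TZVP//B3LYP-D3(BJ)/def2-SVP. For this saddle point the calculation finds a barrier of 17.4 kcal/mol in electronic energy above the separated molecules at ωB97M-V/def2-TZVP//B3LYP-D3(BJ)/def2-SVP in the gas phase. The blind forecast of 14.0 kcal/mol for the barrier in electronic energy above the separated molecules at ωB97M-V/def2-TZVP//B3LYP-D3(BJ)/def2-SVP in the gas phase was 3.4 kcal/mol too low. Across the whole step comes a -46.3 kcal/mol reaction energy in electronic energy between the separate, relaxed molecules of the two sides at ωB97M-V/def2-TZVP//B3LYP-D3(BJ)/def2-SVP in the gas phase. On that energy change, the blind forecast of -45.0 kcal/mol for the reaction energy in electronic energy between the separate, relaxed molecules of the two sides at ωB97M-V/def2-TZVP//B3LYP-D3(BJ)/def2-SVP in the gas phase was 1.3 kcal/mol too high, which counts as a hit.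

The same saddle point can be quoted from another starting point. The two partners form a complex, and from there the climb comes out as a barrier of 22.4 kcal/mol in electronic energy above the complex of the two partners at ωB97M-V/def2-TZVP//B3LYP-D3(BJ)/def2-SVP in the gas phase.

Next, the method on fixed geometries: with the saddle point and the minima on both sides kept as optimised at B3LYP-D3(BJ)/def2-SVP, the barrier in electronic energy above the separated molecules in the gas phase comes to 13.4 kcal/mol at B3LYP-D3(BJ)/def2-SVP, 18.0 kcal/mol at M06-2X/6-311+G(d,p), 15.8 kcal/mol at PBE0-D3(BJ)/def2-TZVP and 17.4 kcal/mol at ωB97M-V/def2-TZVP. Two of the shifts are worth spelling out. Set against B3LYP-D3(BJ)/def2-SVP, M06-2X/6-311+G(d,p)//B3LYP-D3(BJ)/def2-SVP raises the barrier, counted from the separated molecules, by 4.7 kcal/mol, both in electronic energy in the gas phase. Set against B3LYP-D3(BJ)/def2-SVP, PBE0-D3(BJ)/def2-TZVP//B3LYP-D3(BJ)/def2-SVP raises the barrier, counted from the separated molecules, by 2.4 kcal/mol, both in electronic energy in the gas phase.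

The surrounding medium comes at the end. Going from the gas phase to a conductor-like polarizable continuum model of toluene at B3LYP-D3(BJ)/def2-SVP, in electronic energy, moves the barrier, counted from the separated molecules, by 0.6 kcal/mol, which counts as about the same. With the other toluene model, going from the gas phase to the SMD (solvation model based on density) continuum model of toluene at B3LYP-D3(BJ)/def2-SVP, in electronic energy, raises the barrier, counted from the separated molecules, by 1.6 kcal/mol. For acetonitrile, going from the gas phase to the SMD (solvation model based on density) continuum model of acetonitrile at B3LYP-D3(BJ)/def2-SVP, in electronic energy, raises the barrier, counted from the separated molecules, by 1.4 kcal/mol.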